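`CC(C)/[CH:5]=[S+:4]/[O-:8].O=C[CH:7]=[CH2:6]`

At the saddle point the reacting atoms form a ring of five atoms, S4, C5, C6, C7 and O8, in this reaction: `CC(C)/[CH:5]=[S+:4]/[O-:8].O=C[CH:7]=[CH2:6]>>CC(C)[C@H:5]1[S:4][O:8][C@H:7](C=O)[CH2:6]1`.

As drawn, from left to right, this step is a 1,3-dipolar cycloaddition of a sulfine (a thiocarbonyl oxide) to an alkene.

Which bonds change in that ring? C5-C6 and O8-C7 are the two new bonds. C5-S4 drops to a single bond, and C6-C7 drops to a single bond. The isopropyl group stands on C5, and the formyl group stands on C7. The transition state here is the exo one, with the formyl group s-cis to the reacting C6-C7 double bond.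

Where do the structures come from? The saddle point and the minima on both sides were optimised at B3LYP-D3(BJ)/def2-SVP. Every other level here is a single point on those geometries.

How far does the barrier differ from level to level? Unless something else is named, an energy here is an electronic energy at B3LYP-D3(BJ)/def2-SVP in the gas phase, and a barrier is counted from the separated molecules. Start with the name closest to that of the geometry's own level.

Set against B3LYP-D3(BJ)/def2-SVP, B3LYP/6-31G(d)//B3LYP-D3(BJ)/def2-SVP raises the barrier, counted from the separated molecules, by 9.5 kcal/mol, both in electronic energy in the gas phase.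

Two of the single points share one functional and differ in basis set.

Set against B3LYP-D3(BJ)/def2-SVP, ωB97X-D/def2-SVP//B3LYP-D3(BJ)/def2-SVP raises the barrier, counted from the separated molecules, by 4.8 kcal/mol, both in electronic energy in the gas phase.

Set against B3LYP-D3(BJ)/def2-SVP, ωB97X-D/6-311+G(d,p)//B3LYP-D3(BJ)/def2-SVP raises the barrier, counted from the separated molecules, by 8.5 kcal/mol, both in electronic energy in the gas phase.

Two levels remain, with one basis set and two different functionals.

Set against B3LYP-D3(BJ)/def2-SVP, M06-2X/def2-TZVP//B3LYP-D3(BJ)/def2-SVP raises the barrier, counted from the separated molecules, by 11.6 kcal/mol, both in electronic energy in the gas phase.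

Set against B3LYP-D3(BJ)/def2-SVP, ωB97M-V/def2-TZVP//B3LYP-D3(BJ)/def2-SVP raises the barrier, counted from the separated molecules, by 12.3 kcal/mol, both in electronic energy in the gas phase.

What, then, are the barriers themselves? The saddle point has a barrier in electronic energy above the separated molecules at B3LYP-D3(BJ)/def2-SVP in the gas phase that comes to 4.6 kcal/mol. In the order of the shifts, the first single point gives a barrier in electronic energy above the separated molecules at B3LYP/6-31G(d)//B3LYP-D3(BJ)/def2-SVP in the gas phase that comes to 14.0 kcal/mol. The pair with the shared functional starts with a barrier in electronic energy above the separated molecules at ωB97X-D/def2-SVP//B3LYP-D3(BJ)/def2-SVP in the gas phase that comes to 9.3 kcal/mol. Its second member gives a barrier in electronic energy above the separated molecules at ωB97X-D/6-311+G(d,p)//B3LYP-D3(BJ)/def2-SVP in the gas phase that comes to 13.1 kcal/mol. Next stands a barrier in electronic energy above the separated molecules at M06-2X/def2-TZVP//B3LYP-D3(BJ)/def2-SVP in the gas phase that comes to 16.2 kcal/mol. The last single point gives a barrier in electronic energy above the separated molecules at ωB97M-V/def2-TZVP//B3LYP-D3(BJ)/def2-SVP in the gas phase that comes to 16.9 kcal/mol.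

And how do the two sides of the step compare, level by level? The step shows a reaction energy of -43.5 kcal/mol in electronic energy between the separate, relaxed molecules of the two sides at B3LYP-D3(BJ)/def2-SVP in the gas phase. Next stands a reaction energy of -33.0 kcal/mol in electronic energy between the separate, relaxed molecules of the two sides at B3LYP/6-31G(d)//B3LYP-D3(BJ)/def2-SVP in the gas phase. The pair with the shared functional has a reaction energy of -49.0 kcal/mol in electronic energy between the separate, relaxed molecules of the two sides at ωB97X-D/def2-SVP//B3LYP-D3(BJ)/def2-SVP in the gas phase, then a reaction energy of -40.7 kcal/mol in electronic energy between the separate, relaxed molecules of the two sides at ωB97X-D/6-311+G(d,p)//B3LYP-D3(BJ)/def2-SVP in the gas phase. The last two are a reaction energy of -35.5 kcal/mol in electronic energy between the separate, relaxed molecules of the two sides at M06-2X/def2-TZVP//B3LYP-D3(BJ)/def2-SVP in the gas phase and a reaction energy of -34.8 kcal/mol in electronic energy between the separate, relaxed molecules of the two sides at ωB97M-V/def2-TZVP//B3LYP-D3(BJ)/def2-SVP in the gas phase.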